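Start with what is drawn: `C[c:1]1c(=O)o[cH:5][cH:7][cH:3]1.OC[C:8]#[CH:6]>>C[C@:1]12C(=O)O[C@H:5]([CH:7]=[CH:3]1)[CH:6]=[C:8]2CO`.

I read the groups off the ring. The ring has six atoms. C1 carries a methyl group and stands next to the ring carbonyl. C5 carries a hydrogen and stands next to the ring oxygen. C3 and C7 lie between C1 and C5. Now the alkyne. C8 carries the hydroxymethyl group. C6 carries a hydrogen. Two bonds form: C1-C8 and C5-C6. That much is fixed by the drawing.

As drawn, from left to right, this step is a Diels-Alder reaction of a 2-pyrone with an alkyne.

What should happen? I take the forecaster's line of thought, one guess at a time. The forecaster reasoned that the groups present would stabilize no intermediate. The path should therefore run through a single transition state in one stage. The forecaster judged that the pyrone ring would be a reluctant diene. It also judged that the hydroxymethyl group would activate the alkyne weakly. The barrier should then stand above that of an activated diene with an activated alkene. Next comes the sequence. The forecaster reasoned that C1-C8 would join the two substituted ends. It thought that the ring oxygen would enrich C5 (a mistake, since that oxygen's π donation enriches C7 and C1 instead) and that C6 would be the most accessible site. C5-C6 should therefore change earlier along the path, with C1-C8 lagging. The forecaster concluded that the transition state should be central, neither reactant-like nor product-like.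

Now I go to the calculation. What follows is electronic energy at B3LYP-D3(BJ)/def2-SVP in the gas phase wherever nothing else is named, with each barrier counted from the complex of the two partners. The charges are IAO charges and the bond orders are of Wiberg's kind, in the IAO basis.

How many stages does the path have? The blind forecast that the path would run in one stage holds: the path has a single stage.

Where does the transition state lie? The transition state comes at 37% of the stretch of the path in which the bonds change.

I fix my eyes on C1, C8, C5 and C6 there: 37% into the stretch of the path in which the bonds change, the electronic energy at B3LYP-D3(BJ)/def2-SVP in the gas phase stands at 30.3 kcal/mol above the complex of the two partners; C1-C8 is 2.45 Å long (bond order 0.25), C5-C6 is 2.06 Å long (0.42). C5-C6 is further along than C1-C8 at the transition state. On position, the blind forecast that the transition state would be central does not hold: the two forming bonds have made 34% of their change in bond order at the transition state, on average: by that measure (under 40% early, over 60% late) it is early; where it lies on the way, in per cent of the stretch, is another measure.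

How high is this saddle point? I note a 31.8 kcal/mol barrier in electronic energy above the complex of the two partners at ωB97M-V/def2-TZVP//B3LYP-D3(BJ)/def2-SVP in the gas phase. I also note a 30.3 kcal/mol barrier in electronic energy above the complex of the two partners at B3LYP-D3(BJ)/def2-SVP in the gas phase. The blind forecast of 27.0 kcal/mol for the barrier in electronic energy above the complex of the two partners at B3LYP-D3(BJ)/def2-SVP in the gas phase came out 3.3 kcal/mol too low.

Do C1-C8 and C5-C6 change together or one after the other? The blind forecast that C5-C6 would change before C1-C8 along the path has the numbers leaning for it: they put C5-C6 ahead, though not by enough on every measure for a firm call.

I stay with C1-C8 and C5-C6 and move on along the path: 96% into the stretch of the path in which the bonds change, the electronic energy at B3LYP-D3(BJ)/def2-SVP in the gas phase stands at 9.9 kcal/mol below the complex of the two partners; C1-C8 is 1.73 Å long (bond order 0.86), C5-C6 is 1.54 Å long (0.97).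

At 96% of that stretch the path is not yet at its end: the energy there lies 15.0 kcal/mol above the minimum at the product end of the path. The calculation gives a reaction energy in electronic energy between the minima at the two ends of the path at B3LYP-D3(BJ)/def2-SVP in the gas phase that comes to -24.9 kcal/mol.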